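In the reaction `C1CC[CH:2]=[N+:3]([O-:1])C1.CC[C:9]#[C:5]C>>CC[C:9]1=[C:5](C)[O:1][N:3]2CCCC[C@@H:2]21`, C2 carries one hydrogen and a ring methylene group, while its neighbour N3 carries O1 and a second ring methylene group; on the other partner, C5 carries a methyl group and C9 an ethyl group. The first molecule is a cyclic nitrone, a six-membered ring made up of N3, C2 and four methylene groups, with a positive formal charge on N3 and a negative one on O1. The second molecule is an open-chain alkyne whose triple bond joins C9 to C5, and neither of these two carbons bears hydrogen. Two bonds form in this reaction: C2-C9 joins the ring carbon of the nitrone to the ethyl-bearing alkyne carbon, and O1-C5 joins the nitrone oxygen to the methyl-bearing alkyne carbon. C2-N3 drops to a single bond, and C9-C5 drops to a double bond. What is new in the product is a ring of five atoms running through N3, O1, C5, C9 and C2; N3 and O1 carry no formal charge, and C2 is now a saturated stereocentre.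

This reaction's class has a card (the numbers of one class's reactions, counted together), which rests on 57 reactions of our own computing; each is, as drawn, a 1,3-dipolar cycloaddition of a nitrone to an alkyne; without exception they pair a nitrone with a disubstituted alkyne. All energies here are electronic, at ωB97M-V/def2-TZVP//B3LYP-D3(BJ)/def2-SVP in the gas phase, and a barrier is measured from the separated molecules. On the card the middle eight tenths of the barriers run from 6.5 kcal/mol to 14.5 kcal/mol, around a median of 12.0 kcal/mol. On its own members, one left out at a time, the card's estimate errs by 2.3 kcal/mol on the mean and stays within two kcal/mol for 61% of them. Left out in its turn, this reaction is given 12.0 kcal/mol. This reaction's calculated barrier is 11.6 kcal/mol. Held against the range that eight in ten of the card's barriers fill, this barrier lies inside it. At 0.4 kcal/mol too high, the estimate's miss is smaller than the card's mean error of 2.3 kcal/mol. At the saddle point, C2-C9 spans 2.07 Å to 2.28 Å over the card's middle eight tenths, is estimated at 2.20 Å and calculated at 2.22 Å; O1-C5 spans 2.02 Å to 2.32 Å over the card's middle eight tenths, is estimated at 2.12 Å and calculated at 2.13 Å.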